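As drawn in `c1ccc(C[S@@:1]([CH2:2][CH:5]=[CH2:8])=[O:4])cc1>>c1ccc(C[S:1][O:4][CH2:8][CH:5]=[CH2:2])cc1`, the sulfur S1 of the reactant carries three groups: a benzyl group, the oxygen O4 in a double bond, and the allyl group through its methylene carbon C2. The reactant is a benzyl allyl sulfoxide with a defined configuration at S1. Next to C2 stands the methine carbon C5, which bears one hydrogen, and C5 is double-bonded to the terminal methylene carbon C8. C8 carries no substituent beyond its two hydrogens, and C2 carries none beyond its two hydrogens and S1. The benzyl group is joined to S1 through its own methylene carbon, which separates the sulfur from the phenyl ring. In this step C8-O4 forms and C2-S1 breaks, and the atoms S1, C2, C5, C8 and O4 make up a ring of five atoms at the transition state. C5-C2 rises to a double bond, C8-C5 drops to a single bond, and S1-O4 drops to a single bond. The product is a sulfenate ester: O4 now bridges S1 and C8, and C2 is a terminal methylene carbon.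

A card (a summary in numbers, counted over reactions of one class) of this reaction's class rests on 32 reactions that we have computed ourselves; each is, as drawn, a [2,3]-sigmatropic rearrangement of an allylic sulfoxide or selenoxide (the Mislow-Evans type); they all start from an allyl methyl sulfoxide with a group on the middle carbon or an (E) group on the far end carbon of the allyl part, or a sulfoxide with an unsubstituted allyl group and a carbon group other than methyl on sulfur; they have 11 to 15 non-hydrogen atoms in all. Electronic energies throughout, at ωB97M-V/def2-TZVP//B3LYP-D3(BJ)/def2-SVP in the gas phase; barriers are measured from the minimum at the reactant end of the path. On the card the middle eight tenths of the barriers run from 23.0 kcal/mol to 26.3 kcal/mol, around a median of 24.4 kcal/mol. As an estimate for a member left out, the median of the others has a mean absolute error of 1.3 kcal/mol; for 81% of the members it lies within two kcal/mol. The other members' median gives this reaction 24.3 kcal/mol. Computed, this reaction's barrier comes to 26.3 kcal/mol. That lies at the upper edge of the span of the card's middle eight tenths, within 0.1 kcal/mol of that end. At 2.0 kcal/mol too low, the estimate's miss is larger than the card's mean error of 1.3 kcal/mol. At the saddle point, for C8-O4 the card's middle eight tenths run from 2.03 Å to 2.13 Å, the card's estimate is 2.06 Å, the calculated length 2.04 Å; for C2-S1 the card's middle eight tenths run from 2.44 Å to 2.61 Å, the card's estimate is 2.48 Å, the calculated length 2.48 Å.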